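The forecaster had the drawn structures, the list of bonds that change, the level of theory and the medium. What it could not see was any length, bond order, charge or energy from the calculation. The reaction as drawn is `CC(C)[C:6]1=[CH:4][CH2:7][C:3](=O)[O:2][C@H:1]1C>>CC(C)/[C:6]([CH:4]=[CH2:7])=[CH:1]/C.O=[C:3]=[O:2]`. As drawn, from left to right, this step is a retro-hetero-Diels-Alder loss of carbon dioxide from a 3,6-dihydro-2-pyranone to a diene.

Start with what anyone can read from the drawing. The ring of the reactant has six atoms: C1, O2, C3, C7, C4 and C6. C1 carries a methyl group and a hydrogen, and C6 carries an isopropyl group. C3 is the carbonyl carbon of the ester group, and C7 is a methylene joined to C3 and C4. The ring's double bond joins C6 and C4. Two bonds break, C7-C3 and C1-O2. C7 is attached to C4 and C1 to C6, so the drawn double bond lies between the two breaking bonds. C7-C4 rises to a double bond, C6-C1 rises to a double bond, and C4-C6 drops to a single bond. C3 leaves with O2 and the carbonyl oxygen as carbon dioxide, and O2-C3 gains double-bond character.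

From these structures the forecaster reasoned that six electrons would move in a cycle. It expected C1-O2 to stretch with some positive charge building up at C1. The forecaster thought that the methyl group, the developing double bond to C6 and the isopropyl group would help with that charge. The forecaster assumed that C7 should get little such help as an unsubstituted methylene next to the carbonyl. The forecaster concluded that C1-O2 should be stretched further than C7-C3, and it guessed a length for each bond.

The forecaster then reasoned that the loss of a small, stable gas and the gain of conjugation would push the step forward. The forecaster concluded that the transition state should not be very late. The forecaster pictured the ring as only partly opened, and it judged the transition state to be central.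

For the height of the barrier, the forecaster argued that a stable ring with an ester link would have to be loosened before the conjugation and the carbon dioxide were realized. It expected the alkyl groups to lower the barrier somewhat, and it guessed a free-energy value on those two thoughts.

Now to the calculation and the two breaking bonds. The carbon-carbon bond goes from a C7-C3 distance of 1.52 Å at the reactant end of the path to a C7-C3 distance of 1.78 Å at the transition state. The forecast of 2.05 Å for C7-C3 came out 0.27 Å too long. The carbon-oxygen bond goes from a C1-O2 distance of 1.44 Å at the reactant end of the path to a C1-O2 distance of 2.24 Å at the transition state. The forecast of 2.25 Å for C1-O2 came out 0.01 Å too long, which counts as a hit.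

For the changes in bonding, bond orders are Wiberg bond orders in the IAO basis and charges are IAO charges, at B3LYP-D3(BJ)/def2-SVP. The bond order of C7-C3 at the transition state, 0.61, is larger than that of C1-O2, 0.24. The bonds of the diene and of carbon dioxide show a bond order of 1.29 for C7-C4 at the transition state, a bond order of 1.42 for C6-C1 and a bond order of 1.52 for O2-C3. Beside them stands a bond order of 1.43 for C4-C6. For the departing oxygen the charges are -0.34 e on O2 at the reactant end of the path and -0.46 e on O2 at the transition state. For the carbonyl carbon they are 0.52 e on C3 at the reactant end of the path and 0.53 e on C3 at the transition state.

How far has each breaking bond come? C7-C3 has made 37% of its change in bond order, and C1-O2 has made 74% of its change in bond order. On average the two breaking bonds stand at 55% of their change in bond order. The blind forecast that the transition state would be central holds: the transition state is central. The path runs in one stage.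

That leaves the energy. The level is ωB97M-V/def2-TZVP//B3LYP-D3(BJ)/def2-SVP in the gas phase and the energies are given in free energy (low modes after Grimme, 1 atm), unless something else is named; a barrier is counted from the minimum at the reactant end of the path. The balance of the step comes to a reaction energy of -1.2 kcal/mol in free energy (low modes after Grimme, 1 atm) between the minima at the two ends of the path at ωB97M-V/def2-TZVP//B3LYP-D3(BJ)/def2-SVP in the gas phase. The climb comes out as a barrier of 47.6 kcal/mol in free energy (low modes after Grimme, 1 atm) above the minimum at the reactant end of the path at ωB97M-V/def2-TZVP//B3LYP-D3(BJ)/def2-SVP in the gas phase. The blind forecast of 41.0 kcal/mol for the barrier in free energy (low modes after Grimme, 1 atm) above the minimum at the reactant end of the path at ωB97M-V/def2-TZVP//B3LYP-D3(BJ)/def2-SVP in the gas phase came out 6.6 kcal/mol too low.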